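Problem. Consider the rearrangement `C[C:9]([C:6]([OH:1])=[CH2:3])=[C:2]=[NH:5]>>[H]/[N:5]=[C:2](\[OH:1])[C:9](C)=[C:6]=[CH2:3]`, in which a hydroxyl group changes its carbon within one molecule. How high is the barrier, and what is the reaction energy? The convention for the answer is this: energies are given in electronic energy at B3LYP-D3/TZVP in the gas phase, unless something else is named, and a barrier is counted from the reactant as the data set optimised it on its own. Bond orders and charges are ours, at B3LYP-D3(BJ)/def2-SVP on the geometries of the RGD1 data set; the energies are that set's own, at B3LYP-D3/TZVP; the set assigned the saddle point to this reaction with a trained classifier, and it reports no path followed from it at a DFT level. The data set lists this step in the opposite direction: the side told here as the reactant is the one that it lists as the product, and the barrier told here is counted from the data set's own energies of the saddle point and of that side.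

Solution. The structures are read before any number is asked for. In the reactant, `[CH2:3]=[C:6]([OH:1])[C:9](C)=[C:2]=[NH:5]`, the oxygen O1 of the hydroxyl group is bonded to C6, which carries a double bond to the methylene carbon C3 and a single bond to C9. The atom C9 bears a methyl group and is doubly bonded to C2, and C2 is in turn doubly bonded to the nitrogen N5, so two cumulated double bonds meet at C2. In the product, `[H]/[N:5]=[C:2](\[OH:1])[C:9](C)=[C:6]=[CH2:3]`, the hydroxyl group is found on C2, and the cumulated pair of double bonds meets at C6. Two bonds to oxygen therefore change: O1-C6 breaks and C2-O1 forms. Between the two drawn structures C9-C6 rises to a double bond and C2-C9 drops to a single bond. The atoms O1, C6, C9 and C2 are the ones that must stand in contact at the saddle point, so the transition state has a ring of four atoms.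

The next question is what such a ring costs. The forecaster reasoned that a ring of four atoms would be a poor frame for the shift of an oxygen atom with lone pairs, so that the barrier should exceed that of ordinary rearrangements through wider rings. It reasoned further that C2 should accept an oxygen nucleophile readily, and that the step should therefore have the character of an internal addition joined to an elimination. The forecaster thought that the methyl group on C9 would support the developing allene. It also expected a product below the reactant in energy, which should trim the barrier somewhat.

The calculation gives a barrier of 49.7 kcal/mol in electronic energy at B3LYP-D3/TZVP in the gas phase (above the reactant as the data set optimised it on its own). On the height of the barrier: the blind forecast of 37.0 kcal/mol for the barrier in electronic energy at B3LYP-D3/TZVP in the gas phase (above the reactant as the data set optimised it on its own) was 12.7 kcal/mol too low. For the balance between the two sides the calculation gives a -4.3 kcal/mol reaction energy in electronic energy at B3LYP-D3/TZVP in the gas phase (between the molecules of the two sides, each as the data set optimised it on its own). The way back then shows a 54.0 kcal/mol reverse barrier in electronic energy at B3LYP-D3/TZVP in the gas phase (above the product as the data set optimised it on its own).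

There remains the geometry of the four-membered ring. The forecaster expected the new bond from oxygen to C2 to be still long at the saddle point. It expected the old bond to C6 to be stretched to a smaller degree, since it judged the enol carbon-oxygen bond to be short and strong in the reactant. The calculated saddle point has O1-C6 at 1.75 Å and C2-O1 at 1.62 Å at the transition state. On the breaking bond: the forecast of 1.80 Å for O1-C6 was 0.05 Å too long, which counts as a hit. On the forming bond: the forecast of 1.95 Å for C2-O1 was 0.33 Å too long.

How far has each bond changed in that one picture? For what follows, the bond orders are of Wiberg's kind, in the IAO basis and the charges are IAO charges, at B3LYP-D3(BJ)/def2-SVP on the data set's geometries. The calculation gives a bond order of 0.54 for O1-C6 at the transition state and a bond order of 0.65 for C2-O1. As shares of the whole change: O1-C6 has made 50% of its change in bond order, and C2-O1 has made 60% of its change in bond order. On the position of the saddle point between the two sides: this is a central transition state. The carbon frame of the ring shows a bond order of 1.38 for C9-C6 at the transition state and a bond order of 1.24 for C2-C9. The two outer double bonds show a bond order of 1.76 for C3-C6 and a bond order of 1.90 for C2-N5. The charges in the ring are -0.43 e on O1, 0.22 e on C6 and 0.32 e on C2.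

In short: a barrier of 49.7 kcal/mol in electronic energy at B3LYP-D3/TZVP in the gas phase (above the reactant as the data set optimised it on its own); a reaction energy of -4.3 kcal/mol in electronic energy at B3LYP-D3/TZVP in the gas phase (between the molecules of the two sides, each as the data set optimised it on its own).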